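In `CC(C)([CH:9]=[O:7])[CH:3](N)[OH:4]>>CC(C)([CH2:9][OH:7])[C:3](N)=[O:4]`, with C9-H3 and O7-H4 to be made and C3-H3 and O4-H4 to be broken, what does the step do at its named atoms, and what is its barrier? A carbon-hydrogen bond forms, a hydrogen-oxygen bond forms, a carbon-hydrogen bond breaks, a hydrogen-oxygen bond breaks, a carbon-oxygen single bond becomes a double bond and a carbon-oxygen double bond becomes a single bond: this step and the other members of its class, steps that start from one molecule, taken from two public data sets and computed anew, share this pattern of bonds. The class takes in which changing bonds share an atom and leaves out all else in a structure; in size the members go up to 10 non-hydrogen atoms.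

The reactant is an open chain built on one unlabelled quaternary carbon, which bears two methyl groups, the aldehyde carbon C9 and the carbon C3. That quaternary carbon stands between C3 and C9. C3 carries an amino group, the hydroxyl oxygen O4 and the hydrogen H3, and O4 holds the hydrogen H4. C9 carries one hydrogen and is double-bonded to O7. Both transferred hydrogens end up on the aldehyde group: H3 is lost from C3 and bonded to C9, and H4 is lost from O4 and bonded to O7. In the same step C3-O4 rises to a double bond and C9-O7 drops to a single bond. At the saddle point C3, H3, C9, O7, H4 and O4 form a ring of six atoms. The product is an amide that also holds a primary alcohol: C3 now bears the amino group and a double bond to O4, and C9 bears two hydrogens and the hydroxyl group.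

One level throughout, B3LYP-D3(BJ)/def2-SVP, gas phase, geometries and harmonic frequencies included; in this class one molecule passes through the saddle point; each barrier is taken from the minimum at the reactant end of the path. No vibration is ever at rest; what all of them keep at absolute zero is the zero-point energy, and its change enters the barrier. This step's barrier: 43.4 kcal/mol in electronic energy, 39.9 kcal/mol with zero-point energy; the correction is -3.5 kcal/mol. -4.2 kcal/mol is the median correction over 76 of the class's steps, and -5.1 kcal/mol to -3.3 kcal/mol holds four in five of them; the step told here lies inside that range. A margin of 0.9 kcal/mol around the electronic barrier less 4.2 kcal/mol took in at least four in five of these steps: keep it for a further step. Here: 43.4 kcal/mol less 4.2 kcal/mol leaves 39.2 kcal/mol, against 39.9 kcal/mol computed: 0.7 kcal/mol apart, inside the margin.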